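The forecaster could see the drawing of the step and the bonds that change, and it could see no number from the calculation. The step as drawn is `O=[S@@:1]1[O:3][CH2:9][CH:6]=[CH:5][C@@H:2]1c1ccccn1>>O=[S:1]=[O:3].c1ccc(/[CH:2]=[CH:5]/[CH:6]=[CH2:9])nc1`. As drawn, from left to right, this step is a retro-hetero-Diels-Alder loss of sulfur dioxide from a sultine to a diene.

As drawn, the ring of the reactant has six atoms: S1, O3, C9, C6, C5 and C2. C2 carries the pyridyl ring, and C9 is a plain methylene carbon bound to O3. C2-S1 breaks and C9-O3 breaks in the same step, which leaves sulfur dioxide and an open diene with the pyridyl ring at one end. C5-C6 drops to a single bond, C2-C5 rises to a double bond, C6-C9 rises to a double bond, and O3-S1 rises to a double bond.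

The forecaster reasoned that the pyridyl ring would take up the character developing at C2 as C2-S1 lengthened. The forecaster judged C2-S1 to be the longer and weaker of the two bonds from the start. The forecaster assumed that C9 would get no such help, and that its carbon-oxygen bond would be shorter and stronger. C2-S1 should therefore stretch a good deal at the saddle point, and C9-O3 should stretch only moderately. The forecaster expected the loss of a small stable gas and the gain of conjugation in the pyridyl diene to drive the step forward. The barrier should then be one that gentle heating could clear. The forecaster pictured the transition state in the middle of the path, neither clearly early nor clearly late.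

Now to the optimised structures, starting with the carbon-sulfur bond. The calculation has C2-S1 at 1.89 Å at the reactant end of the path, and then C2-S1 at 2.36 Å at the transition state. The forecast of 2.45 Å for C2-S1 came out 0.09 Å too long, which counts as a hit.

On the oxygen side of the ring, the computed structures show C9-O3 at 1.43 Å at the reactant end of the path, and then C9-O3 at 1.90 Å at the transition state. The forecast of 2.05 Å for C9-O3 came out 0.15 Å too long, which counts as a hit.

The saddle point carries a single imaginary frequency of 411i cm-1. Of the stretching of the two breaking bonds in the imaginary mode, C2-S1 makes up 15%, and of the stretching of the two breaking bonds in the imaginary mode, C9-O3 makes up 85%.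

Lengths are one measure of the bonds, and for the next measure, by bond order is meant the Wiberg bond order in the IAO basis, by charge the IAO charge, at B3LYP-D3(BJ)/def2-SVP. The two bonds that break stand at a bond order of 0.34 for C2-S1 at the transition state and a bond order of 0.45 for C9-O3. Around the rest of the ring the saddle point has a bond order of 1.34 for C2-C5, a bond order of 1.37 for C6-C9 and a bond order of 1.48 for C5-C6, and the sulfur-oxygen bond that stays shows a bond order of 1.09 for O3-S1. C2-S1 has made 59% of its change in bond order, and C9-O3 has made 53% of its change in bond order. On average the two breaking bonds stand at 56% of their change in bond order. The blind forecast that the transition state would be central holds: the saddle point is central.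

The remaining question is the height of the climb. Here energies are given in free energy (harmonic, 1 M) at PBE0-D3(BJ)/def2-TZVP//B3LYP-D3(BJ)/def2-SVP in the gas phase, unless something else is named, and a barrier is counted from the minimum at the reactant end of the path. Between the two ends of the path the calculation has a reaction energy of 0.7 kcal/mol in free energy (harmonic, 1 M) between the minima at the two ends of the path at PBE0-D3(BJ)/def2-TZVP//B3LYP-D3(BJ)/def2-SVP in the gas phase. For the saddle point itself, in the calculation, the barrier in free energy (harmonic, 1 M) above the minimum at the reactant end of the path in the gas phase, always with the saddle point and the minima on both sides as optimised at B3LYP-D3(BJ)/def2-SVP, comes to 16.2 kcal/mol at B3LYP-D3(BJ)/def2-SVP, 23.8 kcal/mol at M06-2X/6-311+G(d,p), 25.6 kcal/mol at M06-2X/6-31G(d), 20.1 kcal/mol at ωB97X-D/def2-TZVP and 17.5 kcal/mol at PBE0-D3(BJ)/def2-TZVP. The blind forecast of 24.0 kcal/mol for the barrier in free energy (harmonic, 1 M) above the minimum at the reactant end of the path at PBE0-D3(BJ)/def2-TZVP//B3LYP-D3(BJ)/def2-SVP in the gas phase came out 6.5 kcal/mol too high.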